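Student: When `CC(N)O` hands two hydrogens over to `[H]/N=C\N`, what do the four bonds to those hydrogens do along the way, and how high is the hill?

Let us begin at the reactant end, with both molecules still as drawn. The whole change is `[H]/[N:6]=[CH:7]\N.C[CH:4](N)[OH:2]>>C[C:4](N)=[O:2].N[CH2:7][NH2:6]`. In `C[CH:4](N)[OH:2]` the carbon C4 carries a methyl group, an amino group, the hydrogen H4 and the oxygen O2, and O2 carries the hydrogen H2. In `[H]/[N:6]=[CH:7]\N` the nitrogen N6 is doubly bonded to the carbon C7, and C7 bears an amino group of its own.

Now read off what has to happen to reach `C[C:4](N)=[O:2]` and `N[CH2:7][NH2:6]`. H4-C4 breaks and C7-H4 forms, so H4 travels from carbon to carbon. H2-O2 breaks and N6-H2 forms, so H2 travels from oxygen to nitrogen. Left without its two hydrogens, C4-O2 rises to a double bond. Having taken up one hydrogen at each end, C7-N6 drops to a single bond. Count the atoms involved: C4, H4, C7, N6, H2 and O2 close a ring of six atoms at the transition state.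

That leaves three questions. Do the two hydrogens travel at once or one after the other? Where on the path does the top of the hill lie? And how high is it?

Two conventions are needed for the walk. For the bonds, by bond order is meant the Wiberg bond order in the IAO basis. For the energies, what follows is electronic energy at B3LYP-D3(BJ)/def2-SVP in the gas phase wherever nothing else is named, with each barrier counted from the complex of the two partners.

Set off from the reactant side and keep your eye on the two hydrogens, each between the atom it leaves and the atom it is bound for. The calculation gives us a place to stop and look: 25% into the stretch of the path in which the bonds change, the electronic energy at B3LYP-D3(BJ)/def2-SVP in the gas phase stands at 16.7 kcal/mol above the complex of the two partners; C7-H4 is 1.82 Å long (bond order 0.06), N6-H2 is 1.55 Å long (0.20), H4-C4 is 1.10 Å long (0.86), H2-O2 is 1.02 Å long (0.68).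

Compare for yourself the pair of values around H2 with the pair around H4. Which hydrogen is on the move there? On the sequence the calculation is plain: along the path N6-H2 changes before C7-H4. For the bond that H4 must give up, along the path H4-C4 lags behind H2-O2.

Next, the summit. According to the calculation, the transition state lies at 54% of the stretch of the path in which the bonds change. Does that split the reaction into separate episodes? The calculation finds that along the path the bonds change in one stage.

Walk on past the summit and look at the same four bonds again, this time with your attention on H4 and its two carbons. On the product side, 74% into the stretch of the path in which the bonds change, the electronic energy at B3LYP-D3(BJ)/def2-SVP in the gas phase stands at 22.2 kcal/mol above the complex of the two partners; C7-H4 is 1.19 Å long (bond order 0.73), N6-H2 is 1.03 Å long (0.82), H4-C4 is 1.60 Å long (0.19), H2-O2 is 1.67 Å long (0.09).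

Set those values beside the ones from our earlier stop and you can see for yourself what each hydrogen has done in between.

What remains is your question about the height of the hill. The path we have just walked has a barrier of 31.6 kcal/mol in electronic energy above the complex of the two partners at B3LYP-D3(BJ)/def2-SVP in the gas phase. On the same geometries, a second calculation gives a barrier of 37.4 kcal/mol in electronic energy above the complex of the two partners at ωB97M-V/def2-TZVP//B3LYP-D3(BJ)/def2-SVP in the gas phase.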